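I start with what the forecaster could see. It had the drawn structures, the list of bonds that change, the method and the medium. It had no number of the calculation. I put myself in the same seat and read the structures.

The reactant is `C[C:6](=[O:5])[NH:3][CH2:8][CH2:9]C`. An acetyl group sits on N3. N3 carries a propyl chain through C8. C9 is the next carbon along, and it bears H9 and a methyl group. The products are `C[CH:9]=[CH2:8]` and `[H]/[N:3]=[C:6](\C)[OH:5]`.

I go through the bonds. O5-H9 forms. C9-H9 breaks. C8-N3 breaks. C9-C8 rises to a double bond. N3-C6 rises to a double bond. C6-O5 drops to a single bond. I count the atoms involved: O5, C6, N3, C8, C9, H9. The reacting atoms form a ring of six atoms at the transition state. Oxygen reaches round to the hydrogen on C9 while the chain leaves nitrogen as an alkene.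

Now the forecaster's line of thought. The forecaster pictured a single cyclic reorganisation of electrons without intermediates. It reasoned that the amide would be harder to cleave than the related ester. The forecaster argued that C8-N3 should be a strong bond to a poor leaving nitrogen. It thought that the delocalisation of the amide group would cost something to give up. The forecaster judged that the imidic acid product should lie above its amide parent, so that the step would cost energy overall. The forecaster reasoned that the methyl group on C9 would help only slightly. From this it expected a barrier somewhat above that of an ester elimination. The forecaster inferred that a step costing energy should have a product-like saddle point. It expected H9 to be on its way to O5, with a stretched C9-H9 distance and an already short O5-H9 distance.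

I turn to the calculation, geometry before energy. I take the hydrogen's new partner. The optimised saddle point has O5-H9 at 1.18 Å at the transition state. The forecast of 1.22 Å for O5-H9 came out 0.04 Å too long, which counts as a hit. Then the hydrogen's old partner. The bond starts with C9-H9 at 1.11 Å at the reactant end of the path, and the saddle point shows C9-H9 at 1.44 Å at the transition state. On this second distance, the forecast of 1.38 Å for C9-H9 came out 0.06 Å too short, which counts as a hit. The third bond of the set goes from C8-N3 at 1.45 Å at the reactant end of the path to C8-N3 at 1.98 Å at the transition state.

What moves at the top of the path? The structure has a single imaginary frequency of 1331i cm-1. Within that mode, of the stretching of the three forming and breaking bonds in the imaginary mode, C9-H9 makes up 53%, and of the stretching of the three forming and breaking bonds in the imaginary mode, O5-H9 makes up 46%. For the remaining bond, of the stretching of the three forming and breaking bonds in the imaginary mode, C8-N3 makes up 1%.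

Next I need an energy, and I fix the convention: unless something else is named, an energy here is an electronic energy at ωB97M-V/def2-TZVP on geometries from B3LYP-D3(BJ)/def2-SVP in the gas phase, and a barrier is counted from the minimum at the reactant end of the path. How high is the climb? The computed path has a barrier of 64.5 kcal/mol in electronic energy above the minimum at the reactant end of the path at ωB97M-V/def2-TZVP//B3LYP-D3(BJ)/def2-SVP in the gas phase. The blind forecast of 52.0 kcal/mol for the barrier in electronic energy above the minimum at the reactant end of the path at ωB97M-V/def2-TZVP//B3LYP-D3(BJ)/def2-SVP in the gas phase came out 12.5 kcal/mol too low. I also note a reaction energy in electronic energy between the minima at the two ends of the path at ωB97M-V/def2-TZVP//B3LYP-D3(BJ)/def2-SVP in the gas phase that comes to 27.0 kcal/mol.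

How far have the bonds come at the top? One definition is needed: by bond order is meant the Wiberg bond order in the IAO basis, by charge the IAO charge, at B3LYP-D3(BJ)/def2-SVP. For the new bond to oxygen, O5-H9 has covered 61% of the way to its product bond order at the transition state. For the bond from carbon to hydrogen, C9-H9 has covered 64% of the way to its product bond order. For the bond to nitrogen, C8-N3 has covered 54% of the way to its product bond order. Over the set, on average the three forming and breaking bonds stand at 60% of their change in bond order. That leaves the place of the saddle point along the path: the blind forecast that the transition state would be late does not hold: this is a central transition state.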